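On seeing `C/[N+:3]([CH2-:6])=[CH:4]/C.COC(=O)OC[C:1]#[CH:7]>>COC(=O)OC[C:1]1=[CH:7][CH2:6][N:3](C)[C@H:4]1C` the forecaster thought first of the two ends of the dipole and how they would approach the two alkyne carbons.

As drawn, from left to right, this step is a 1,3-dipolar cycloaddition of an azomethine ylide to an alkyne.

Partner A is `[CH2-:6]/[N+:3](C)=[CH:4]\C`, which bears N3, C4 and C6, and partner B is `[CH:7]#[C:1]COC(=O)OC`, which bears C1 and C7. Partner A carries a methyl group on N3 and a methyl group on C4, while C6 is a methylene end. In partner B, C7 is the terminal alkyne carbon and C1 is the internal one, joined to the methylene that bears the carbonate. Two bonds form, C4-C1 and C6-C7. The product `COC(=O)OCC1=CCN(C)[C@H]1C` holds a five-membered ring.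

What would the climb cost? The forecaster judged partner A to be a high-lying, nucleophilic dipole, with only methyl groups on it. It judged partner B to be an essentially unactivated alkyne. The forecaster concluded that neither partner was tuned for the other, and that the orbital gap would not be especially small. To the electronic barrier it expected to add the cost of bringing two molecules together, and from both it guessed a figure for the free-energy barrier.

Would the two forming bonds match? The forecaster expected them to differ. It reasoned that C6 would be the most carbanion-like terminus and that C7 would be the open terminal carbon, so C6-C7 should be the shorter distance at the transition state. The forecaster expected the methyl group on C4 and the substituent on C1 to keep the C4-C1 distance longer. It guessed a value for each distance.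

Where on the path would the transition state lie? The forecaster reasoned that the dipole would be reactive. It argued that two new sigma bonds, gained from a pi system and a zwitterion, would make the step strongly exothermic. It expected an early transition state, with both distances well beyond bonding length.

The calculation now takes these questions in turn, beginning with the energy. Unless something else is named, an energy here is a free energy (harmonic, 1 M) at ωB97X-D/def2-TZVP on geometries from B3LYP-D3(BJ)/def2-SVP in the gas phase and a barrier is counted from the separated molecules.

How high is the barrier? On the geometries optimised at B3LYP-D3(BJ)/def2-SVP, the saddle point's and those of the minima on both sides, the barrier in free energy (harmonic, 1 M) above the separated molecules in the gas phase comes to 7.6 kcal/mol at B3LYP-D3(BJ)/def2-SVP, 5.9 kcal/mol at B3LYP-D3(BJ)/6-31G(d), 10.7 kcal/mol at B3LYP-D3(BJ)/def2-TZVP, 9.4 kcal/mol at ωB97X-D/def2-SVP and 12.1 kcal/mol at ωB97X-D/def2-TZVP. The blind forecast of 22.0 kcal/mol for the barrier in free energy (harmonic, 1 M) above the separated molecules at ωB97X-D/def2-TZVP//B3LYP-D3(BJ)/def2-SVP in the gas phase proved 9.9 kcal/mol too high.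

What separates the two ends of the step? The calculation arrives at a reaction energy that comes to -70.3 kcal/mol between the separate, relaxed molecules of the two sides, in free energy (harmonic, 1 M) at ωB97X-D/def2-TZVP//B3LYP-D3(BJ)/def2-SVP in the gas phase.

What is paid to reach the saddle point? The price of deforming the partners comes next: the electronic distortion energy of partner A at B3LYP-D3(BJ)/def2-SVP in the gas phase, 5.5 kcal/mol, and that of partner B, 5.9 kcal/mol, are about the same. Against that stands an electronic interaction energy of -16.4 kcal/mol between the two distorted partners at the transition state at B3LYP-D3(BJ)/def2-SVP in the gas phase.

Which frontier orbitals stand closest, and where does charge go? For the orbitals, the gap from the HOMO of partner B to the LUMO of partner A at B3LYP-D3(BJ)/def2-SVP, 7.9 eV, is larger than the gap from the HOMO of partner A to the LUMO of partner B at B3LYP-D3(BJ)/def2-SVP, 4.4 eV. By bond order is meant the Wiberg bond order in the IAO basis, by charge the IAO charge, at B3LYP-D3(BJ)/def2-SVP. In these terms, partner A has given up 0.17 e of charge at the transition state, and partner B has taken up 0.17 e of charge at the transition state.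

How long are the forming bonds? The located saddle point carries a single imaginary frequency of 266i cm-1. Its geometry has C4-C1 measuring 2.54 Å at the transition state. The forecast of 2.45 Å for C4-C1 proved 0.09 Å too short, which counts as a hit. At the opposite end of the dipole stands C6-C7 measuring 2.47 Å. The forecast of 2.25 Å for C6-C7 proved 0.22 Å too short. At the other end of the path stand C4-C1 measuring 1.51 Å at the product end of the path and C6-C7 measuring 1.50 Å.

How far has the making of these bonds come? Back at the saddle point, the calculation has C4-C1 with a bond order of 0.18 at the transition state and C6-C7 with a bond order of 0.23. The two forming bonds have made 19% of their change in bond order on average. The step runs with a synchronicity of 0.89 at the transition state.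

Which end of the path does the saddle point lie nearer? The blind forecast that the transition state would be early holds: the transition state is early.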